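`CN(C)[C@H]1[C@H](C=O)[C@@H:7]2[N:1]=[N:8][C@@:5]1(C)[N:4]=[N:9]2`

A: C5 carries a methyl group and is bonded to the ring carbon bearing the dimethylamino group. C7 carries a hydrogen and is bonded to the ring carbon bearing the aldehyde group.

B: And the nitrogens?

A: Two bridges of two nitrogens each join C5 to C7, one through N8 and N1, the other through N4 and N9. The reaction as drawn is `CN(C)[C@H]1[C@H](C=O)[C@@H:7]2[N:1]=[N:8][C@@:5]1(C)[N:4]=[N:9]2>>CN(C)[C@H]1[C@H](C=O)[CH:7]=[N:1][N:8]=[C:5]1C.[N:9]#[N:4]`.

B: How is that step classed?

A: The step drawn here, read from left to right, is a retro-Diels-Alder loss of dinitrogen from the bicyclic adduct of an azine and an alkene.

B: Which bonds go?

A: C5-N4 and N9-C7 break, and N4 and N9 leave as dinitrogen. In the ring, N1-N8 drops to a single bond, while C7-N1 and C5-N8 each rise to a double bond.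

B: What would one expect from these structures alone?

A: The forecaster reasoned that the forming triple bond would supply a large driving force, so the transition state should lie early. The forecaster argued that the substituted carbon C5 could tolerate partial positive or radical character next to the amino-bearing carbon. It expected C5-N4 to lengthen before N9-C7. It expected a single transition state and no intermediate, so the path would run in one stage. It reasoned that the forming triple bond should stabilise the transition state and make the loss of dinitrogen easy.

B: On what terms do the numbers come?

A: Barriers are counted from the minimum at the reactant end of the path; unless something else is named they are given in electronic energy, in the gas phase, at B3LYP-D3(BJ)/def2-SVP. By bond order is meant the Wiberg bond order in the IAO basis, by charge the IAO charge.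

B: Where do C5-N4 and N9-C7 stand at the opening of the stretch?

A: At 1% of the stretch of the path in which the bonds change the electronic energy at B3LYP-D3(BJ)/def2-SVP in the gas phase is 1.8 kcal/mol above the minimum at the reactant end of the path, with C5-N4 at 1.53 Å (bond order 0.91), N9-C7 at 1.52 Å (0.93).

B: Where does the transition state lie?

A: The transition state comes at 31% of the stretch of the path in which the bonds change.

B: How high is it?

A: The climb comes out as a barrier in electronic energy above the minimum at the reactant end of the path at ωB97M-V/def2-TZVP//B3LYP-D3(BJ)/def2-SVP in the gas phase that comes to 13.6 kcal/mol. Beside it stands a barrier in electronic energy above the minimum at the reactant end of the path at B3LYP-D3(BJ)/def2-SVP in the gas phase that comes to 10.9 kcal/mol. The blind forecast of 14.0 kcal/mol for the barrier in electronic energy above the minimum at the reactant end of the path at B3LYP-D3(BJ)/def2-SVP in the gas phase lies 3.1 kcal/mol over the calculated value.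

B: Do C5-N4 and N9-C7 change together or one after the other?

A: The blind forecast that C5-N4 would change before N9-C7 along the path does not hold: along the path C5-N4 and N9-C7 change together.

B: Now the position of the transition state by bond order.

A: The blind forecast that the transition state would be early does not hold: the two breaking bonds have made 44% of their change in bond order at the transition state, on average: by that measure (under 40% early, over 60% late) it is central; where it lies on the way, in per cent of the stretch, is another measure.

B: And the shape of the whole path?

A: The blind forecast that the path would run in one stage holds: the path has a single stage.

B: Look at C5-N4 and N9-C7 once more, past the transition state.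

A: At 76% of the stretch of the path in which the bonds change the electronic energy at B3LYP-D3(BJ)/def2-SVP in the gas phase is 8.5 kcal/mol below the minimum at the reactant end of the path, with C5-N4 at 2.27 Å (bond order 0.10), N9-C7 at 2.26 Å (0.12). The point at 76% of that stretch is not the path's end: its energy stands 23.7 kcal/mol above the minimum at the product end of the path. The calculation gives a reaction energy in electronic energy between the minima at the two ends of the path at B3LYP-D3(BJ)/def2-SVP in the gas phase that comes to -32.2 kcal/mol.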